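`CC(C)/[CH:3]=[S+:7]/[O-:5].CC[C:1](C)=[CH2:8]`

If the ethyl group on C1 of the alkene is replaced by an oxazol-2-yl ring, what happens to the barrier of this ring closure?

Let us begin with the drawing, taking the ethyl member first: `CC(C)/[CH:3]=[S+:7]/[O-:5].CC[C:1](C)=[CH2:8]>>CC[C@@:1]1(C)[O:5][S:7][C@@H:3](C(C)C)[CH2:8]1`. One partner is `CC(C)/[CH:3]=[S+:7]/[O-:5]`. Its C3 carries an isopropyl group and a hydrogen and is double-bonded to S7, and S7 carries O5. The other partner is `CC[C:1](C)=[CH2:8]`. Its C8 is a bare methylene end, while C1 carries a methyl group and an ethyl group. Two bonds form: C3-C8 and O5-C1. C3-S7 drops to a single bond, and C8-C1 drops to a single bond. The product is a ring of five atoms, running C3, S7, O5, C1, C8.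

Now make the one change. The second member has the alkene `C[C:1](c1ncco1)=[CH2:8]`, where the oxazol-2-yl ring stands in place of the ethyl group. The methyl group stays where it was. The change therefore sits directly on C1, an atom that takes part in a new bond.

The forecaster reasoned that an ethyl group would donate only weakly and offer no conjugation. It reasoned that the oxazol-2-yl ring would withdraw electrons and conjugate with the double bond. That ring should lower the empty orbital of the alkene and give a better match with the dipole. It thought that the ring could spread out any charge or radical character building up at C1 as well. The forecaster expected the oxazol-2-yl member to have the lower barrier, and it guessed the size of the gap too.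

Unless something else is named, an energy here is an electronic energy at ωB97M-V/def2-TZVP on geometries from B3LYP-D3(BJ)/def2-SVP in the gas phase, and a barrier is counted from the separated molecules. On the direction of the effect, the blind forecast that the oxazol-2-yl member would have the lower barrier holds: the barrier in electronic energy above the separated molecules at ωB97M-V/def2-TZVP//B3LYP-D3(BJ)/def2-SVP in the gas phase for the oxazol-2-yl member, 13.1 kcal/mol, is lower than that for the ethyl member, 17.0 kcal/mol. The blind forecast of 3.0 kcal/mol for the gap by which the oxazol-2-yl member would lie below the other, both barriers taken in electronic energy above the separated molecules at ωB97M-V/def2-TZVP//B3LYP-D3(BJ)/def2-SVP in the gas phase, came out 0.9 kcal/mol too small, which counts as a hit. For the pair, the barrier in electronic energy above the separated molecules at ωB97M-V/def2-TZVP//B3LYP-D3(BJ)/def2-SVP in the gas phase of the oxazol-2-yl member lies 3.9 kcal/mol below that of the ethyl member.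

Now to the transition states, one member beside the other. Bond orders are Wiberg bond orders in the IAO basis and charges are IAO charges, at B3LYP-D3(BJ)/def2-SVP. The changed group stands on C1. The bond to ask about next is O5-C1, and here the share of its change in bond order that O5-C1 has made at the transition state of the ethyl member, 25%, is larger than that at the transition state of the oxazol-2-yl member, 15%. Then comes the other new bond, where the share of its change in bond order that C3-C8 has made at the transition state of the ethyl member, 39%, is smaller than that at the transition state of the oxazol-2-yl member, 45%. Within the oxazol-2-yl member, at the transition state of the oxazol-2-yl member, O5-C1 is less advanced than C3-C8. As for the position along the path, the transition state is early in both members.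

Next, look at the two alkene carbons. At the methylene end, the charge on C8 at the transition state of the oxazol-2-yl member, -0.27 e, is more positive than that at the transition state of the ethyl member, -0.31 e. At the carbon that bears the changed group, the charge on C1 at the transition state of the oxazol-2-yl member, 0.04 e, is more negative than that at the transition state of the ethyl member, 0.11 e. On the side of the other partner, the two members are about the same in the charge on C3 and the charge on O5, all at the transition state.

At the end of the step, the reaction energy in electronic energy between the separate, relaxed molecules of the two sides at ωB97M-V/def2-TZVP//B3LYP-D3(BJ)/def2-SVP in the gas phase for the oxazol-2-yl member, -33.9 kcal/mol, is higher than that for the ethyl member, -38.2 kcal/mol. One further pair of barriers belongs here as well: the barrier in electronic energy above the separated molecules at B3LYP-D3(BJ)/def2-SVP in the gas phase for the oxazol-2-yl member, 1.1 kcal/mol, is lower than that for the ethyl member, 6.4 kcal/mol.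

Does the progress of O5-C1 at the transition state go along with the barrier in this pair?

In this pair the lower barrier in electronic energy above the separated molecules at ωB97M-V/def2-TZVP//B3LYP-D3(BJ)/def2-SVP in the gas phase goes with the smaller share of its change in bond order that O5-C1 has made at the transition state.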